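Notes to self on this step. The reaction as drawn: `COC(=O)[N:3]=[N+:5]=[N-:2].CO[C:1]#[C:4]C>>COC(=O)[n:3]1[n:5][n:2][c:4](C)[c:1]1OC`

On the left sits the azide chain N3, N5, N2. N3 carries the ester group, bonded through its carbonyl carbon. N5 is the middle nitrogen and has the formal plus charge. N2 is the terminal nitrogen, has the formal minus charge and carries no other group. The other molecule is a short alkyne, with C1 and C4 joined by the triple bond. C1 carries a methoxy group through its oxygen, and C4 carries a methyl group. The two ends of the azide chain differ, and the two ends of the triple bond differ too.

Now the right side. The product as drawn has a five-membered ring of three nitrogens and two carbons, with the ester group, the methoxy group and the methyl group all still on it. Two bonds form: N3-C1 and N2-C4. That pairs the nitrogen bearing the ester group with the carbon bearing the methoxy group, and the terminal nitrogen with the carbon bearing the methyl group. N5-N2 and C1-C4 both stay in the ring as bonds. Nothing is drawn as leaving.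

The step drawn here, read from left to right, is a 1,3-dipolar cycloaddition of an azide to an alkyne.

Three things to chase along the path: where the transition state lies, how high it is, and in what order the two new bonds change. The conventions come ahead of the numbers. For these notes, unless something else is named, barriers are counted from the complex of the two partners and given in electronic energy, in the gas phase, at B3LYP-D3(BJ)/def2-SVP. By bond order is meant the Wiberg bond order in the IAO basis, by charge the IAO charge.

Look at N3 with C1 and N2 with C4: 1% of the way along the stretch of the path in which the bonds change, the electronic energy at B3LYP-D3(BJ)/def2-SVP in the gas phase lies 12.4 kcal/mol above the complex of the two partners; N3-C1 measures 2.70 Å (bond order 0.04), N2-C4 measures 2.47 Å (0.08).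

Where on this stretch does the transition state lie? The transition state is reached at 24% of the stretch of the path in which the bonds change. And how far have the forming bonds N3-C1 and N2-C4 come at that point? The two forming bonds have made 21% of their change in bond order at the transition state, on average: by that measure (under 40% early, over 60% late) it is early; where it lies on the way, in per cent of the stretch, is another measure.

How high is that point? For the climb the calculation finds a barrier of 17.2 kcal/mol at B3LYP-D3(BJ)/def2-SVP in the gas phase, in electronic energy, above the complex of the two partners. Beside it stands a barrier of 22.2 kcal/mol at ωB97M-V/def2-TZVP//B3LYP-D3(BJ)/def2-SVP in the gas phase, in electronic energy, above the complex of the two partners.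

Do N3-C1 and N2-C4 change together or one after the other? Along the path N2-C4 changes before N3-C1. N2-C4 has made half of its change by 37% of the stretch of the path in which the bonds change, and N3-C1 has made half of its change by 64% of that stretch. The path runs in one stage.

Now N3 with C1 and N2 with C4 again: 98% of the way along the stretch of the path in which the bonds change, the electronic energy at B3LYP-D3(BJ)/def2-SVP in the gas phase lies 40.2 kcal/mol below the complex of the two partners; N3-C1 measures 1.52 Å (bond order 1.03), N2-C4 measures 1.38 Å (1.23).

Still, the point at 98% of that stretch is not the path's end: its energy stands 22.2 kcal/mol above the minimum at the product end of the path. For the step as a whole the calculation gives a reaction energy of -62.4 kcal/mol at B3LYP-D3(BJ)/def2-SVP in the gas phase, in electronic energy, between the minima at the two ends of the path.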